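`N#C[C:8]1=[C:7](C#N)[C@:9]2(c3cc(F)cc(F)c3)[CH:1]=[CH:11][C@H:10]1[CH2:4][CH2:6]2`

C9-C6 and C10-C4 are the bonds to watch in `N#C[C:8]1=[C:7](C#N)[C@:9]2(c3cc(F)cc(F)c3)[CH:1]=[CH:11][C@H:10]1[CH2:4][CH2:6]2>>N#C[c:8]1[c:7](C#N)[c:9](-c2cc(F)cc(F)c2)[cH:1][cH:11][cH:10]1.[CH2:4]=[CH2:6]`. As drawn, from left to right, this step is a retro-Diels-Alder loss of an alkene from a bicyclooctadiene to an arene. Both of them are single bonds that have to break, and no bond has to form between atoms that start unbonded. The reactant `N#C[C:8]1=[C:7](C#N)[C@:9]2(c3cc(F)cc(F)c3)[CH:1]=[CH:11][C@H:10]1[CH2:4][CH2:6]2` has two bridgehead carbons, C9 and C10, joined by three two-carbon bridges. One bridge is C7 and C8, doubly bonded to each other, each carrying a cyano group. Another is C1 and C11, also doubly bonded, each carrying one hydrogen. The third is the saturated pair of methylene carbons C4 and C6, with C6 on C9 and C4 on C10. The bridgeheads differ: C9 carries a phenyl ring with fluorine at both meta positions, and C10 carries a hydrogen. Besides that ring, C9 is bonded to C7, C1 and C6; besides its hydrogen, C10 is bonded to C8, C11 and C4. Taking away C4 and C6 leaves C9, C7, C8, C10, C11 and C1 as a six-membered ring. That ring is the new benzene ring of `N#C[c:8]1[cH:10][cH:11][cH:1][c:9](-c2cc(F)cc(F)c2)[c:7]1C#N`: C9 keeps the difluorophenyl ring, C7 and C8 keep their cyano groups, and C1, C11 and C10 bear one hydrogen each. C9-C7, C9-C1, C8-C10 and C10-C11 gain double-bond character, and the drawn double bonds C7-C8 and C11-C1 become ring bonds of the benzene. C4-C6 rises to a double bond, and the two methylene carbons leave as ethylene, `C=C`. Geometries from B3LYP-D3(BJ)/def2-SVP; on them electronic energies in the gas phase, barriers from the reactant at its lowest located minimum. +6.6 kcal/mol: by so much this step's barrier moves from B3LYP-D3(BJ)/def2-SVP, 30.1 kcal/mol, to ωB97M-V/def2-TZVP, 36.7 kcal/mol. Of its class 78 steps are computed alike: for them that move has a median of +6.8 kcal/mol, and eight of ten lie between +6.0 kcal/mol and +8.0 kcal/mol: this step lies inside that span. In eight of ten or more of these steps the class's median, added to the barrier at B3LYP-D3(BJ)/def2-SVP, gave the barrier at ωB97M-V/def2-TZVP to within 1.2 kcal/mol: on a next step of the class computed alike allow for that much. For this step too the sum came within the allowance: 36.9 kcal/mol, 0.2 kcal/mol from its barrier at ωB97M-V/def2-TZVP.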